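`C/[N:6]=[C:9](\C(F)(F)F)[O:7][c:1]1ccc([N+](=O)[O-])cc1`

Both reactions share one core: a methyl group on N6, a trifluoromethyl group on C9, and an aryl ring joined through C1 to O7. In both, the ring moves from oxygen to nitrogen: C1-N6 forms, C1-O7 breaks, O7-C9 rises to a double bond and C9-N6 drops to a single bond. The nitro member runs as `C/[N:6]=[C:9](\C(F)(F)F)[O:7][c:1]1ccc([N+](=O)[O-])cc1>>C[N:6]([C:9](C(F)(F)F)=[O:7])[c:1]1ccc([N+](=O)[O-])cc1`.

The one change stands on the ring carbon opposite C1, with nitro in `C/[N:6]=[C:9](/[O:7][c:1]1ccc([N+](=O)[O-])cc1)C(F)(F)F` and 2-furyl in `C/[N:6]=[C:9](/[O:7][c:1]1ccc(-c2ccco2)cc1)C(F)(F)F`. That carbon gains and loses no bond, and it is next to no reacting atom: the group sits further off. Does a group at that distance reach the reaction at all? If it does, by how much, and does it touch C1-N6, C1-O7 or both?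

The size of any effect has to be known before anything is read into it. Throughout, energies are given in electronic energy at ωB97M-V/def2-TZVP//B3LYP-D3(BJ)/def2-SVP in the gas phase, unless something else is named, and a barrier is counted from the reactant at its lowest located minimum. In the calculation, going from the nitro member to the 2-furyl member raises the barrier in electronic energy above the reactant at its lowest located minimum at ωB97M-V/def2-TZVP//B3LYP-D3(BJ)/def2-SVP in the gas phase by 3.9 kcal/mol, from 39.7 kcal/mol to 43.6 kcal/mol.

That number leaves open what happens at the saddle point, and bonds have to be inspected one at a time. Here by bond order is meant the Wiberg bond order in the IAO basis, at B3LYP-D3(BJ)/def2-SVP. The new bond at C1 comes up for questioning: how long is C1-N6 in each member? In the optimised structures, C1-N6 at the transition state of the nitro member, 1.82 Å, is shorter than that bond at the transition state of the 2-furyl member, 1.92 Å. Does that distance carry a difference in bond change as well? The share of its change in bond order that C1-N6 has made at the transition state of the nitro member, 49%, and that at the transition state of the 2-furyl member, 45%, are about the same.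

Then the bond that is lost at C1. How long is C1-O7 at each saddle point? C1-O7 at the transition state of the 2-furyl member, 1.80 Å, is longer than that bond at the transition state of the nitro member, 1.69 Å. And how much of its change has that bond made? The share of its change in bond order that C1-O7 has made at the transition state of the nitro member, 42%, is smaller than that at the transition state of the 2-furyl member, 48%.

How evenly do the two bonds at C1 change in the 2-furyl member? C1-O7 and C1-N6 are about equally far along at the transition state of the 2-furyl member. Where on the path does the saddle point stand? As computed, the transition state is central in both members.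

Where does each step end? For the two products, `CN(C(=O)C(F)(F)F)c1ccc([N+](=O)[O-])cc1` and `CN(C(=O)C(F)(F)F)c1ccc(-c2ccco2)cc1`, the reaction energy in electronic energy between the separate, relaxed molecules of the two sides at ωB97M-V/def2-TZVP//B3LYP-D3(BJ)/def2-SVP in the gas phase for the nitro member, -19.8 kcal/mol, is higher than that for the 2-furyl member, -21.6 kcal/mol.

Does the C1-N6 distance at the transition state go with the barrier in this pair?

In this pair the lower barrier in electronic energy above the reactant at its lowest located minimum at ωB97M-V/def2-TZVP//B3LYP-D3(BJ)/def2-SVP in the gas phase goes with the shorter C1-N6 distance at the transition state.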